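Bonds to make and break, read off the labels: `CO/[C:1]([CH:3]=[CH2:5])=[CH:7]\COC/[CH:4]=[CH:9]/C(F)(F)F>>CO[C:1]1=[CH:3][CH2:5][C@H:9](C(F)(F)F)[C@H:4]2COC[C@H:7]12`. The step drawn here, read from left to right, is an intramolecular Diels-Alder reaction. Two bonds form: C5-C9 and C7-C4. C3-C1 rises to a double bond. C5-C3, C1-C7 and C9-C4 drop to a single bond. Every pair of atoms bonded in the reactant stays bonded in the product.

Now who is who. The reactant is one open chain, with both reacting units in the same molecule. The diene is the run C7, C1, C3, C5: its two double bonds are C1-C7 and C5-C3, and C3-C1 is the single bond between them. The other reacting double bond is C9-C4. A tether of three atoms links C7 to C4: a methylene group, an oxygen, a second methylene group.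

Substituents on the reacting atoms, as drawn: C1 carries the methoxy group. C3 carries one hydrogen. C5 is the methylene end of the diene, with two hydrogens. C7 carries one hydrogen and one end of the tether. C4 carries one hydrogen and the other end of the tether. C9 carries one hydrogen and the trifluoromethyl group.

The product has two new rings sharing C7-C4: a six-membered carbocycle through C1, C3, C5, C9, C4 and C7, and a five-membered ring made of C7, C4, the two tether methylene groups and the oxygen. C1 keeps its methoxy group and now sits in the ring double bond to C3. C5 is a ring methylene group. C9, C4 and C7 are drawn as stereocentres, each with one hydrogen, and C9 still bears the trifluoromethyl group.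

The geometries come from B3LYP-D3(BJ)/def2-SVP; the barriers, electronic energies in the gas phase, count from the reactant at its lowest located minimum. 17.8 kcal/mol at B3LYP-D3(BJ)/def2-SVP, 23.8 kcal/mol at ωB97M-V/def2-TZVP: this step's barrier moves by +6.0 kcal/mol between the two. That move has a median of +5.0 kcal/mol in its class (329 steps computed alike) and runs from +4.1 kcal/mol to +6.1 kcal/mol in eight of ten: this step lies inside that span. For a next step of this class computed alike: add the class's median to the barrier at B3LYP-D3(BJ)/def2-SVP and allow for 1.1 kcal/mol: so near the sum came to the barrier at ωB97M-V/def2-TZVP in eight of ten or more of these steps. This step's own sum, 22.8 kcal/mol, misses its barrier at ωB97M-V/def2-TZVP by 1.0 kcal/mol: within the allowance.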